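`C=[CH:8][C:9](=[O:6])[N:7](C)C`

A vinyl group and a dimethylamide group share the carbonyl carbon C9 in the reactant of this step, which splits one molecule into two: `C=[CH:8][C:9](=[O:6])[N:7](C)C>>[O+:6]#[C-:9].C=[CH:8][N:7](C)C`. A carbon-nitrogen bond forms, a carbon-carbon bond breaks, a carbon-nitrogen bond breaks and a carbon-oxygen double bond becomes a triple bond: this step and the other members of its class, steps that start from one molecule, taken from a public data set and computed anew, share this pattern of bonds. The sorting looks at the changing bonds and at which of them share an atom, at nothing beyond in the molecule; the members hold up to 10 non-hydrogen atoms. The reactant, `C=[CH:8][C:9](=[O:6])[N:7](C)C`, is the amide of acrylic acid with dimethylamine. C9 is its carbonyl carbon, double-bonded to O6 and single-bonded to both N7 and C8. N7 carries two methyl groups. C8 is the inner carbon of the vinyl group, with one hydrogen on it and a double bond to the terminal methylene carbon. Three bonds to or from the carbonyl carbon and the nitrogen are at stake here: C9-C8 breaks, N7-C9 breaks, and N7-C8 forms in the same step. At the saddle point three of the four labelled atoms form a ring, and the fourth lies outside it. One product is carbon monoxide, `[C-:9]#[O+:6]`, where C9 has O6 as its sole partner, through a bond drawn as triple, with a formal negative charge on C9 and a formal positive charge on O6. The other is `C=[CH:8][N:7](C)C`, an enamine, whose new feature is the nitrogen with its two methyl groups standing directly on C8. In this class one molecule passes through the saddle point; level, geometries and harmonic frequencies: B3LYP-D3(BJ)/def2-SVP, gas phase; both barriers count from the minimum at the reactant end of the path. At absolute zero the vibrations still hold energy, the zero-point energy; its change up to the saddle point corrects the electronic barrier. This step's barrier: 88.4 kcal/mol in electronic energy, 85.5 kcal/mol with zero-point energy; the correction is -2.9 kcal/mol. -3.0 kcal/mol is the median correction over 61 of the class's steps, and -3.6 kcal/mol to -2.3 kcal/mol holds four in five of them; the step told here lies inside that range. A margin of 0.7 kcal/mol around the electronic barrier less 3.0 kcal/mol took in at least four in five of these steps: keep it for a further step. 88.4 kcal/mol less 3.0 kcal/mol leaves 85.4 kcal/mol; computed: 85.5 kcal/mol; the gap, 0.1 kcal/mol, lies inside the margin.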